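Two bonds have to be made in `FC(F)(F)[C:9]#[N+:8][O-:6].C[C:1](c1ncco1)=[O:7]>>C[C@:1]1(c2ncco2)[O:6][N:8]=[C:9](C(F)(F)F)[O:7]1`: C9-O7 and O6-C1. The step drawn here, read from left to right, is a 1,3-dipolar cycloaddition of a nitrile oxide to a carbonyl group. The atoms C9 and O6 are the two ends of the nitrile oxide `[O-:6][N+:8]#[C:9]C(F)(F)F`, with N8 between them, and a trifluoromethyl group stands on C9. The atoms C1 and O7 are the two ends of the carbonyl group of the ketone `C[C:1](=[O:7])c1ncco1`, where C1 bears a methyl group and a five-membered ring containing nitrogen and oxygen. In the same step O7-C1 drops to a single bond, and C9-N8, drawn triple on the left, is drawn double on the right. The product `C[C@:1]1(c2ncco2)[O:6][N:8]=[C:9](C(F)(F)F)[O:7]1` contains a new five-membered ring of C1, O6, N8, C9 and O7, and C1 now carries two ring oxygen atoms.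

How high is the saddle point between these molecules and this ring? And what becomes of that height as one kind of energy replaces another? Barriers are counted from the separated molecules; unless something else is named they are given in electronic energy, in the gas phase, at ωB97M-V/def2-TZVP//B3LYP-D3(BJ)/def2-SVP. For this step the calculation gives a barrier in electronic energy above the separated molecules at ωB97M-V/def2-TZVP//B3LYP-D3(BJ)/def2-SVP in the gas phase that comes to 14.6 kcal/mol.

Zero-point energy is the first term to consider, and with it the step has a barrier in electronic energy with zero-point energy above the separated molecules at ωB97M-V/def2-TZVP//B3LYP-D3(BJ)/def2-SVP in the gas phase that comes to 15.0 kcal/mol. Going from electronic energy to electronic energy with zero-point energy at B3LYP-D3(BJ)/def2-SVP in the gas phase moves the barrier, counted from the separated molecules, by 0.4 kcal/mol, which counts as about the same. Enthalpy is the next kind, with a barrier in enthalpy above the separated molecules at ωB97M-V/def2-TZVP//B3LYP-D3(BJ)/def2-SVP in the gas phase that comes to 14.6 kcal/mol. Going from electronic energy to enthalpy at B3LYP-D3(BJ)/def2-SVP in the gas phase moves the barrier, counted from the separated molecules, by 0.0 kcal/mol, which counts as about the same.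

The free energy of activation is the difference in Gibbs free energy between the saddle point and the starting state, and transition-state theory places this quantity in the exponent of the rate constant. Its first form for this step is a barrier in free energy (harmonic, 1 atm) above the separated molecules at ωB97M-V/def2-TZVP//B3LYP-D3(BJ)/def2-SVP in the gas phase that comes to 28.5 kcal/mol. Going from electronic energy to free energy (harmonic, 1 atm) at B3LYP-D3(BJ)/def2-SVP in the gas phase raises the barrier, counted from the separated molecules, by 13.9 kcal/mol. Two choices remain within this kind of energy: the treatment of the low modes and the standard state. The low modes come first, with a barrier in free energy (low modes after Grimme, 1 atm) above the separated molecules at ωB97M-V/def2-TZVP//B3LYP-D3(BJ)/def2-SVP in the gas phase that comes to 28.9 kcal/mol. Going from electronic energy to free energy (low modes after Grimme, 1 atm) at B3LYP-D3(BJ)/def2-SVP in the gas phase raises the barrier, counted from the separated molecules, by 14.3 kcal/mol. The standard state alone leads to a barrier in free energy (harmonic, 1 M) above the separated molecules at ωB97M-V/def2-TZVP//B3LYP-D3(BJ)/def2-SVP in the gas phase that comes to 26.6 kcal/mol. Going from electronic energy to free energy (harmonic, 1 M) at B3LYP-D3(BJ)/def2-SVP in the gas phase raises the barrier, counted from the separated molecules, by 12.0 kcal/mol. Both choices at once lead to a barrier in free energy (low modes after Grimme, 1 M) above the separated molecules at ωB97M-V/def2-TZVP//B3LYP-D3(BJ)/def2-SVP in the gas phase that comes to 27.0 kcal/mol. Going from electronic energy to free energy (low modes after Grimme, 1 M) at B3LYP-D3(BJ)/def2-SVP in the gas phase raises the barrier, counted from the separated molecules, by 12.4 kcal/mol.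

The path ends with a reaction energy of -22.5 kcal/mol in electronic energy between the minima at the two ends of the path at B3LYP-D3(BJ)/def2-SVP in the gas phase. It also has a reaction energy of -33.8 kcal/mol in electronic energy between the minima at the two ends of the path at ωB97M-V/def2-TZVP//B3LYP-D3(BJ)/def2-SVP in the gas phase.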